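`COC(=O)CC[c:7]1[n:3][n:9][n:5](C)[n:6]1`

The question is which bonds change when this disubstituted tetrazole reacts, and how high the barrier of that step is. The five-membered ring holds one carbon and four nitrogens. Its carbon, C7, carries a chain of two methylene groups that ends in a methyl ester group. Its nitrogen N5 carries a methyl group. Going round the ring from C7, the atoms run N3, N9, N5, N6 and back to C7, so N6 stands between the carbon and the methylated nitrogen, and the pair N3 and N9 fills the other side. The ester group and the two methylene groups hold no labelled atom. The reaction as drawn is `COC(=O)CC[c:7]1[n:3][n:9][n:5](C)[n:6]1>>COC(=O)CC[C:7]#[N+:6][N-:5]C.[N:3]#[N:9]`.

Setting the two sides against each other gives the changes. On the right stand two molecules: dinitrogen, made of N3 and N9, and an open chain in which C7, N6 and N5 stay linked in a row. The ring therefore opens at two places: C7-N3 breaks and N5-N9 breaks. These two bonds are what tie the pair N3 and N9 to the rest of the ring, so that pair leaves as one unit. In the open product C7-N6 stands as a triple bond, and N9-N3 stands as the triple bond of dinitrogen. The open product bears a formal positive charge on N6 and a formal negative charge on N5, and these cancel, so both sides of the reaction are neutral overall. The methyl group stays on N5 and the chain stays on C7.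

No structure was relaxed in a solvent: each number there rests on single points at the gas-phase geometries and is set against the gas phase; energies are electronic, at B3LYP-D3(BJ)/def2-SVP, the barrier counted from the minimum at the reactant end of the path; 0.5 kcal/mol or less counts as about the same. The calculation gives a barrier of 45.0 kcal/mol in the gas phase. In the conductor-like model acetonitrile raises the barrier by 2.7 kcal/mol and toluene raises it by 1.5 kcal/mol. In SMD acetonitrile raises the barrier by 3.6 kcal/mol and toluene raises it by 2.2 kcal/mol. The two continuum models part most for acetonitrile: SMD gives a barrier 0.9 kcal/mol higher than the conductor-like model. Charges are IAO charges. The labelled atoms are C7, the ring carbon with the chain, and the four ring nitrogens N3, N9, N5 and N6 as drawn: C7-N3 and N5-N9 break, while C7-N6 and N9-N3 become the triple bonds of the products. At the transition state the labelled atoms bear 0.49 e less charge, signs aside, than at the reactant end of the path. In every 100 steps computed alike whose labelled atoms bear over 0.10 e less charge, signs aside, at the transition state, acetonitrile in the conductor-like model lowers the barrier in 31, raises it in 34 and leaves it about the same in 35: this step belongs to the 34 with the higher barrier; in SMD acetonitrile raises this step's barrier.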